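`FC(F)(F)/[CH:2]=[CH:4]/[CH:5]=[CH2:6].N#C/[CH:7]=[CH:3]/C#N`

C6-C7 and C2-C3 are the two bonds that have to be made in `FC(F)(F)/[CH:2]=[CH:4]/[CH:5]=[CH2:6].N#C/[CH:7]=[CH:3]/C#N>>N#C[C@@H:7]1[CH2:6][CH:5]=[CH:4][C@@H:2](C(F)(F)F)[C@H:3]1C#N`. The step drawn here, read from left to right, is a Diels-Alder reaction. The left side holds two molecules. One is a diene, a row of four carbons C2, C4, C5 and C6, with double bonds C4-C2 and C6-C5 joined through the single bond C5-C4. C2 carries a trifluoromethyl group and one hydrogen, C4 and C5 carry one hydrogen each, and C6 is a methylene end. The double bond C4-C2 is drawn trans, with the trifluoromethyl group and C5 on opposite sides. The other molecule is an alkene with the double bond C7-C3; C7 and C3 each carry one cyano group and one hydrogen, and the two cyano groups are drawn trans. The right side holds one molecule, with a six-membered carbon ring in the order C7, C6, C5, C4, C2, C3. C5-C4 rises to a double bond. Each of C6-C5, C4-C2 and C7-C3 drops to a single bond. C2, C3 and C7 are three adjacent stereocentres in the product as drawn, and C6 is a ring methylene. Electronic energies in the gas phase are used throughout; both levels are run on one set of geometries, from B3LYP-D3(BJ)/def2-SVP; each reaction energy is taken between the separate, relaxed molecules of the two sides. This step's reaction energy reads -43.5 kcal/mol at B3LYP-D3(BJ)/def2-SVP and -34.9 kcal/mol at B3LYP-D3(BJ)/def2-TZVP; the shift is +8.6 kcal/mol. Over 4,069 counted steps of this class, the shift has its median at +7.6 kcal/mol; +5.0 kcal/mol to +8.9 kcal/mol holds eight of ten; this step, one of those counted, lies inside that span. For a further step in this class, the class's rule gives its reaction energy at B3LYP-D3(BJ)/def2-TZVP as the one at B3LYP-D3(BJ)/def2-SVP plus 7.6 kcal/mol, with a margin of 2.6 kcal/mol, that span's farthest reach from its median; that margin is on the change of level alone. On this step: -43.5 kcal/mol plus 7.6 kcal/mol gives -35.9 kcal/mol; the calculation at B3LYP-D3(BJ)/def2-TZVP has -34.9 kcal/mol; 1.0 kcal/mol apart, inside the margin. B3LYP-D3(BJ)/def2-TZVP puts this step's reaction energy too high: on the same geometries ωB97M-V/def2-TZVP gives -46.7 kcal/mol.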